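`CC(C)O[C:6](=[O:10])[CH:8]=[C:4]=[O:3].FC(F)(F)[CH:5]=[O:9]>>CC(C)O[C:6]1=[CH:8][C:4](=[O:3])[O:9][C@@H:5](C(F)(F)F)[O:10]1`

`CC(C)O[C:6](=[O:10])[CH:8]=[C:4]=[O:3].C[CH:5]=[O:9]>>CC(C)O[C:6]1=[CH:8][C:4](=[O:3])[O:9][C@H:5](C)[O:10]1`

Taken from left to right as drawn, the one reaction is a [4+2] cycloaddition of an alpha-oxoketene with a carbonyl compound to a 1,3-dioxin-4-one and so is the other.

One change separates the two: the group on C5, a trifluoromethyl group in the trifluoromethyl member and a methyl group in the methyl member. Left-hand side of each reaction: two separate molecules. One is the same ketene in both, where C6 carries the isopropoxy group and the carbonyl oxygen O10, and C8 links C6 to the ketene carbon C4, which bears O3. The other is an aldehyde with its carbonyl carbon C5 and carbonyl oxygen O9. Right-hand side of each: one molecule, built on a six-membered ring with two oxygens in it. Going round that ring: C6, C8, C4, O9, C5, O10.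

Two bonds are new on the right-hand side, the same two in both reactions: O10-C5 and C4-O9. They close the ring. No pair of atoms bonded on the left-hand side ends up unbonded; the changes there are in double bonds. O10-C6 drops to a single bond, C8-C4 drops to a single bond, and C5-O9 drops to a single bond. C6-C8 rises to a double bond.

Where the changed group sits: on the left-hand side it is bonded directly to C5, the aldehyde carbon, an atom whose bonds change. On the right-hand side it is on that same atom, now a ring carbon between O9 and O10.

Which member has the lower, that is the more negative, reaction energy is said only for differences above 1.0 kcal/mol; the same structures, optimised at B3LYP-D3(BJ)/def2-SVP, are used for both kinds of energy, and the harmonic frequencies come from that level; neither the level nor the medium changes: each number is a reaction energy at B3LYP-D3(BJ)/def2-SVP in the gas phase; for both members the reaction energy is taken between the separate, relaxed molecules of the two sides, right-hand side less left-hand side; free energy is meant at 298.15 K, with each molecule as an ideal gas at 1 atm; two molecules end as one in both reactions: translation and rotation are given up for vibration, a loss of entropy that the free energy counts and the electronic energy does not.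

In electronic energy the trifluoromethyl member shows a reaction energy of -23.9 kcal/mol, the methyl member one of -21.7 kcal/mol: the trifluoromethyl member is lower in reaction energy by 2.2 kcal/mol.

The trifluoromethyl member's reaction energy in free energy amounts to -5.1 kcal/mol, the methyl member's to -2.5 kcal/mol: the trifluoromethyl member is lower in reaction energy by 2.6 kcal/mol.

The difference, the methyl member's reaction energy less the trifluoromethyl member's, is itself a reaction energy: that of a formal exchange, the methyl member's reaction run forwards and the trifluoromethyl member's run backwards.

From electronic energy to free energy, +18.8 kcal/mol is the shift of the trifluoromethyl member's reaction energy and +19.2 kcal/mol that of the methyl member's; the difference reads +2.2 kcal/mol in electronic energy and +2.6 kcal/mol in free energy and so changes by 0.4 kcal/mol.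

For 824 pairs from 468 reactions of the class, the median sizes are 19.7 kcal/mol for the shift of a reaction energy and 0.4 kcal/mol for the change of a difference; in eight pairs out of ten the change stays at 0.8 kcal/mol or less; ranking is possible in electronic energy for 551 pairs: in free energy the ranking comes out the same in 498, opposite in 3, too close to call in 50; this pair is part of that count.

For one more pair from the class, take the difference as it stands in electronic energy and use that value in free energy: eight pairs out of ten stay within 0.8 kcal/mol; in 498 of the 551 ranked pairs the lower member stays the same; the 0.4 kcal/mol of a difference compares with 19.7 kcal/mol for a reaction energy on its own: at least double; agreement between the two settings is counted; the accuracy of the harmonic treatment is a separate matter.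

For this pair the rule is off by 0.4 kcal/mol, a miss within the 0.8 kcal/mol that covers eight pairs in ten; in electronic energy as in free energy, the lower reaction energy belongs to the trifluoromethyl member.

How often such an estimate holds was counted on some computed cases of the class; for further cases it may hold less often.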